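Reading `[H]/N=C1/C[C@@:8]2(C)[CH-:6][N@@H+:1]12>>[H]/N=C1/C[C:8](C)=[CH:6][NH:1]1` as drawn: C8 carries a methyl group and a methylene group, C6 carries one hydrogen and the formal negative charge, and N1 carries one hydrogen and the formal positive charge.

Sorted by what happens to the bonds, this step stands with steps that start from one molecule, from a public data set, recomputed at one level, in which likewise a carbon-nitrogen bond breaks and a carbon-carbon single bond becomes a double bond. Of a structure only the changing bonds, and which of them have an atom in common, decide on membership; 10 non-hydrogen atoms is the largest member's size.

The methylene group leads on to a ring carbon that bears the imino group, and that carbon is also bonded to N1. Two rings share the N1-C8 bond in the reactant: a three-membered ring of N1, C6 and C8, and a four-membered ring that runs from N1 through C8 and the methylene carbon to the imino carbon. The molecule is neutral overall, its two formal charges on neighbouring atoms. One molecule reacts here, with nothing added or lost: N1-C8 breaks and C8-C6 rises to a double bond. At the saddle point N1, C6 and C8 form a ring of three atoms. With the shared bond gone, the two rings become one: the product has a five-membered ring with the new double bond inside it. In it C8 bears its methyl group as a double-bond carbon, C6 is a double-bond carbon with one hydrogen, and N1 is a neutral ring nitrogen with one hydrogen.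

Measured from the minimum at the reactant end of the path, the two barriers share one level, B3LYP-D3(BJ)/def2-SVP in the gas phase, which also gave geometries and harmonic frequencies; in this class one molecule passes through the saddle point. At absolute zero the vibrations still hold energy, the zero-point energy; its change up to the saddle point corrects the electronic barrier. This step's barrier: 5.7 kcal/mol in electronic energy, 5.0 kcal/mol with zero-point energy; the correction is -0.7 kcal/mol. The class is counted over 74 steps: their median correction is -1.1 kcal/mol, and four in five of them fall between -1.4 kcal/mol and -0.7 kcal/mol; the step told here lies at the upper end of that range. A margin of 0.4 kcal/mol around the electronic barrier less 1.1 kcal/mol took in at least four in five of these steps: keep it for a further step. Checked on this step itself: 4.6 kcal/mol from the rule, 5.0 kcal/mol from the calculation, a distance of 0.4 kcal/mol, inside the margin.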